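`N#Cc1cccc([N:1]=[N+:7]=[N-:5])c1.CO/[CH:4]=[CH:2]/C`

We begin with the ring of five atoms in which the bonds change: N1, N7 and N5 of the azide chain, C4 and C2 of the alkene. Let us put the 3-cyanophenyl reaction on the board, `N#Cc1cccc([N:1]=[N+:7]=[N-:5])c1.CO/[CH:4]=[CH:2]/C>>CO[C@H:4]1[N:1](c2cccc(C#N)c2)[N:7]=[N:5][C@@H:2]1C`, and beside it the 4-chlorophenyl reaction, `Clc1ccc([N:1]=[N+:7]=[N-:5])cc1.CO/[CH:4]=[CH:2]/C>>CO[C@@H:4]1[N:1](c2ccc(Cl)cc2)[N:7]=[N:5][C@H:2]1C`.

In both drawings N1-C4 forms, joining the nitrogen that carries the aryl ring to the carbon that carries the methoxy group. N5-C2 forms as well, joining the end nitrogen of the chain to the carbon that carries the methyl group. In the same step, C4-C2 drops to a single bond, and so does N1-N7.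

The alkene, `C/C=C/OC`, is the same on both sides of the board. Only the group on N1 varies: a 3-cyanophenyl ring in one reaction, a 4-chlorophenyl ring in the other. The cyano group and the chlorine stand on that aryl ring, away from the reacting atoms, and the ring itself is bonded to N1, an atom that gains a bond.

That leaves us with some open questions. What does this one change do to the barrier? Does it touch N1-C4, the bond at its own nitrogen? Does it reach N5-C2, at the other end of the chain?

Let us settle our terms for the energies. Unless something else is named, an energy here is an electronic energy at ωB97M-V/def2-TZVP on geometries from B3LYP-D3(BJ)/def2-SVP in the gas phase and a barrier is counted from the separated molecules. Now the barrier: from the 4-chlorophenyl member to the 3-cyanophenyl member the barrier in electronic energy above the separated molecules at ωB97M-V/def2-TZVP//B3LYP-D3(BJ)/def2-SVP in the gas phase goes down by 1.1 kcal/mol, from 19.1 kcal/mol to 18.0 kcal/mol.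

Next we look at the two saddle points, one at a time. How long are the two new bonds in each? In the calculation, N5-C2 at the transition state of the 3-cyanophenyl member, 2.04 Å, is shorter than N1-C4, 2.32 Å. For the other aryl group, N5-C2 at the transition state of the 4-chlorophenyl member, 2.05 Å, is shorter than N1-C4, 2.30 Å.

Which of the two new bonds has come further? We also need our terms for bond change: the bond orders are of Wiberg's kind, in the IAO basis, at B3LYP-D3(BJ)/def2-SVP. At the transition state of the 3-cyanophenyl member, N1-C4 is less advanced than N5-C2. N5-C2 is further along than N1-C4 at the transition state of the 4-chlorophenyl member.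

Now we can lay the two saddle points next to each other, distances and progress alike: the two members are about the same in the N1-C4 distance, the N5-C2 distance, the share of its change in bond order that N1-C4 has made and the share of its change in bond order that N5-C2 has made, all at the transition state. Where do they stand on the path from the separated molecules to the ring? The calculation tells us that the transition state is early in both members.

Where does the step end? Each path closes on a ring of five atoms, drawn for the cyano case as `CO[C@@H]1[C@@H](C)N=NN1c1cccc(C#N)c1`. For the two ends of the step, the reaction energy in electronic energy between the separate, relaxed molecules of the two sides at ωB97M-V/def2-TZVP//B3LYP-D3(BJ)/def2-SVP in the gas phase for the 4-chlorophenyl member, -34.2 kcal/mol, and that for the 3-cyanophenyl member, -34.9 kcal/mol, are about the same.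

We return to the barriers once more, now from the method behind the geometries: the barrier in electronic energy above the separated molecules at B3LYP-D3(BJ)/def2-SVP in the gas phase for the 3-cyanophenyl member, 11.1 kcal/mol, is lower than that for the 4-chlorophenyl member, 12.2 kcal/mol.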